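`[H]/[N:9]=[C:8](\N)[C:1](=O)[O:6][CH3:3]`

Before any number is trusted, what has to happen to the atoms? C3-N9 forms and C3-O6 breaks: the methyl carbon C3 leaves the ester oxygen O6 and ends on the imine nitrogen N9. The whole step is `[H]/[N:9]=[C:8](\N)[C:1](=O)[O:6][CH3:3]>>N/[C:8](=[NH+:9]/[CH3:3])[C:1]([O-])=[O:6]`. In the reactant `[H]/[N:9]=[C:8](\N)[C:1](=O)[O:6][CH3:3]` the nitrogen N9 carries one hydrogen and is doubly bonded to C8, and C8 is joined to the ester carbon C1, which holds O6. In the product `[CH3:3]/[NH+:9]=[C:8](/N)[C:1](=[O:6])[O-]` the nitrogen N9 carries both its hydrogen and the methyl group and is drawn with a positive charge, while the carboxylate end is drawn with a negative one. The molecule stays in one piece, and the methyl group changes its place within it.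

What must be known next is the convention behind every energy. For all that comes below, energies are given in electronic energy at B3LYP-D3(BJ)/def2-SVP in the gas phase, unless something else is named, and a barrier is counted from the minimum at the reactant end of the path. The saddle point and the minima on both sides of it were optimised there, and every other level named below is a single point on those structures.

How high is the climb for this methyl shift at the geometry's own level, and where does the product end lie? The saddle point stands for a 50.9 kcal/mol barrier in electronic energy above the minimum at the reactant end of the path at B3LYP-D3(BJ)/def2-SVP in the gas phase. Across the step the calculation finds a reaction energy in electronic energy between the minima at the two ends of the path at B3LYP-D3(BJ)/def2-SVP in the gas phase that comes to -7.0 kcal/mol.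

A sceptic asks at once what the nearest neighbour among the levels makes of the same structures. They yield a 51.4 kcal/mol barrier in electronic energy above the minimum at the reactant end of the path at B3LYP/def2-SVP//B3LYP-D3(BJ)/def2-SVP in the gas phase. Set against the geometry's own level, at B3LYP-D3(BJ)/def2-SVP, in electronic energy, the D3(BJ) dispersion term moves the barrier, counted from the minimum at the reactant end of the path, by 0.5 kcal/mol, which counts as about the same. The product end then comes with a reaction energy in electronic energy between the minima at the two ends of the path at B3LYP/def2-SVP//B3LYP-D3(BJ)/def2-SVP in the gas phase that comes to -6.8 kcal/mol.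

What does the next level in the series say of the same saddle point? Its single points come to a 57.2 kcal/mol barrier in electronic energy above the minimum at the reactant end of the path at M06-2X/def2-TZVP//B3LYP-D3(BJ)/def2-SVP in the gas phase. As for the difference, in electronic energy in the gas phase, the change from B3LYP-D3(BJ)/def2-SVP to M06-2X/def2-TZVP//B3LYP-D3(BJ)/def2-SVP raises the barrier, counted from the minimum at the reactant end of the path, by 6.3 kcal/mol. For the two ends of the path this level has a reaction energy in electronic energy between the minima at the two ends of the path at M06-2X/def2-TZVP//B3LYP-D3(BJ)/def2-SVP in the gas phase that comes to -5.5 kcal/mol.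

One level remains to be asked. What does it make of the product end, and what of the climb? Between the minima it returns a reaction energy in electronic energy between the minima at the two ends of the path at ωB97M-V/def2-TZVP//B3LYP-D3(BJ)/def2-SVP in the gas phase that comes to -6.5 kcal/mol. For the saddle point it returns a 53.4 kcal/mol barrier in electronic energy above the minimum at the reactant end of the path at ωB97M-V/def2-TZVP//B3LYP-D3(BJ)/def2-SVP in the gas phase. Held against the starting value, in electronic energy in the gas phase, the change from B3LYP-D3(BJ)/def2-SVP to ωB97M-V/def2-TZVP//B3LYP-D3(BJ)/def2-SVP raises the barrier, counted from the minimum at the reactant end of the path, by 2.4 kcal/mol.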